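`COC(=O)[C:7]1=[C:4](c2ccccc2F)[N:9](C)[C:2](=[O:5])[C:6]1=[O:3]>>COC(=O)[C:7](/[C:4](c1ccccc1F)=[N:9]/C)=[C:6]=[O:3].[C-:2]#[O+:5]`

`CC[C:4]1=[C:7](C(=O)OC)[C:6](=[O:3])[C:2](=[O:5])[N:9]1C>>CC/[C:4]([C:7](C(=O)OC)=[C:6]=[O:3])=[N:9]\C.[C-:2]#[O+:5]`

One class holds both reactions shown: taken from left to right as drawn, either one is a loss of carbon monoxide from a pyrrole-2,3-dione to an imidoylketene.

The single change between the two structures is the group on C4: a 2-fluorophenyl ring in the 2-fluorophenyl member, an ethyl group in the ethyl member. The left-hand side of each reaction is one molecule with a five-membered ring of four carbons and one nitrogen. The atoms of that ring run C7, C4, N9, C2, C6 and back to C7, with O5 on C2 and O3 on C6. The right-hand side is two molecules: the imidoylketene, and carbon monoxide, which consists of C2 and O5. For both members, two bonds of the left-hand side are gone on the right, N9-C2 and C2-C6, and the ring is gone with them. No pair of atoms is joined on the right that is unjoined on the left. Among atoms joined on both sides, N9-C4 rises to a double bond, C6-C7 rises to a double bond and C7-C4 drops to a single bond, while C2-O5 is drawn double on the left and triple on the right. On both sides the varied group sits on C4, an atom whose bonds change. On the left C4 stands next to N9, an end of the broken N9-C2. On the right C4 stands between N9 and C7, and C7 carries C6. The ethyl group is attached to C4 through its methylene carbon, the 2-fluorophenyl ring through a ring carbon, with the fluorine on the neighbouring ring carbon, further off.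

In the solvent model no structure is relaxed again: reactants and products stand as optimised in the gas phase; one definition serves both members: right-hand side less left-hand side, taken between the separate, relaxed molecules of the two sides; neither the kind of energy nor the level changes: each number is an electronic reaction energy at B3LYP-D3(BJ)/def2-SVP; which member has the lower, that is the more negative, reaction energy is said only for differences above 1.0 kcal/mol. The 2-fluorophenyl member has a reaction energy of 39.1 kcal/mol in the gas phase, the ethyl member one of 41.9 kcal/mol: the 2-fluorophenyl member is lower in reaction energy by 2.8 kcal/mol. In a conductor-like polarizable continuum model of acetonitrile the reaction energy of the 2-fluorophenyl member is 44.9 kcal/mol and that of the ethyl member 48.3 kcal/mol: a difference of 3.4 kcal/mol, and the 2-fluorophenyl member lies lower. The ethyl member's reaction energy less the 2-fluorophenyl member's equals the energy of an exchange on paper, in which the ethyl member's reaction runs forwards and the 2-fluorophenyl member's backwards. Between the gas phase and the conductor-like model of acetonitrile the shifts in reaction energy are +5.8 kcal/mol for the 2-fluorophenyl member, +6.4 kcal/mol for the ethyl member: the difference goes from +2.8 kcal/mol to +3.4 kcal/mol, a change of 0.6 kcal/mol. For 202 pairs from 139 reactions of the class, one reaction energy shifts by 4.5 kcal/mol and a pair's difference by 0.7 kcal/mol (median sizes); in eight pairs out of ten the difference changes by 1.6 kcal/mol at most; for the 150 pairs that can be ranked in the gas phase, the ranking in the conductor-like model of acetonitrile is the same in 135, reversed in none and too close to call in 15; this pair was itself counted. Looking ahead to the next pair of this class, the difference in the gas phase is kept as the estimate in the conductor-like model of acetonitrile, with 1.6 kcal/mol either way covering eight cases out of ten; of the 150 ranked pairs the ranking survives in 135; for a single reaction energy the median shift is 4.5 kcal/mol, two times the difference's 0.7 kcal/mol or more; the counts compare one setting with the other and give no verdict on the continuum model. Held against that rule, this pair's difference changes by 0.6 kcal/mol, within the rule's 1.6 kcal/mol; the 2-fluorophenyl member stays the lower member, in the gas phase and in the conductor-like model of acetonitrile.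

How often such an estimate holds was counted on some computed cases of the class; for further cases it may hold less often.

B3LYP-D3(BJ)/def2-SVP puts the gas-phase reaction energies too high: on the same geometries ωB97M-V/def2-TZVP gives +28.4 kcal/mol for the 2-fluorophenyl member and +31.8 kcal/mol for the ethyl member.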